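The bonds to be made and broken are read from the labelled reaction `COC/[N:1]=[CH:5]/[N-:9][N+:3]#[C:7]C>>COC[n:1]1[c:7](C)[n:3][n:9][cH:5]1`. The step drawn here, read from left to right, is a ring closure of an N-imidoyl nitrile imine to a 4H-1,2,4-triazole. One bond forms as drawn, C7-N1, and none breaks. The reactant is an open chain: N1 carries the methoxymethyl group and is double-bonded to C5, C5 bears one hydrogen and is joined to N9, N9 carries the formal negative charge and is joined to N3, and N3 carries the formal positive charge and is triple-bonded to C7, which bears the methyl group. In the product, C5-N1 drops to a single bond, N9-C5 rises to a double bond, and C7-N3 is a double bond in place of the triple bond. The product is an uncharged five-membered ring of N1, C7, N3, N9 and C5. Every structure stays as optimised in the gas phase; a solvent model changes the energy alone; barriers are heights above the reactant at its lowest located minimum; barriers are told in electronic energy, at B3LYP-D3(BJ)/def2-SVP. For this step a barrier of 6.4 kcal/mol in the gas phase stands beside one of 7.0 kcal/mol in a conductor-like polarizable continuum model of toluene, a shift of +0.6 kcal/mol with the change of medium. Across the 44 steps counted in this class, the barrier shifts by a median of +0.5 kcal/mol, in eight of ten steps by +0.2 kcal/mol to +0.8 kcal/mol; this step belongs to those counted and lies within that span. When a further step of the class is taken up, the class's rule gives that step's barrier in the conductor-like model of toluene as the one in the gas phase plus 0.5 kcal/mol; the margin on that is 0.3 kcal/mol, the span's greatest distance from the median; no error of a continuum model is in that margin, only the spread of the shift; with 0.3 kcal/mol of margin on 0.5 kcal/mol, eight cases of ten share the sign of the shift, while its size runs from +0.2 kcal/mol to +0.8 kcal/mol. Worked through for this step, 6.4 kcal/mol plus 0.5 kcal/mol equals 6.9 kcal/mol; the calculation in the conductor-like model of toluene gives 7.0 kcal/mol, and that leaves 0.1 kcal/mol, inside the margin; the barrier in the gas phase, left as it is, lies 0.6 kcal/mol from the value computed in the conductor-like model of toluene.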